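`C=[CH:8]C.C[C:9](N)(N)[CH:4]=O`

How do a hydrogen and a formyl group trade places between these two molecules, and what does the path look like?

Start with the ring of atoms in which the bonds change. It has four members: C8, H8, C9 and C4. They come from two molecules, and the reaction as drawn is `C=[CH:8]C.C[C:9](N)(N)[CH:4]=O>>C[CH:9](N)N.C=[C:8](C)[CH:4]=O`.

Read the left side slowly. In `C=[CH:8]C`, the central carbon C8 carries H8, a methyl group and a double bond to the methylene end. In `C[C:9](N)(N)[CH:4]=O`, C9 carries a methyl group, two amino groups and C4, the carbon of the formyl group. Now read the right side. C9 carries the former H8 in `CC(N)N`, and C8 carries C4 in `C=[C:8](C)[CH:4]=O`. Each of the two carbons keeps its other neighbours, and C4 keeps its hydrogen and its oxygen.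

Go round the ring, and every side of it is one change. C8-H8 breaks. C9-C4 breaks. C9-H8 forms. C4-C8 forms. That makes two bonds that break and two that form, and all four meet in those four atoms. H8 leaves C8 for C9, and C4 leaves C9 for C8.

Three things are open now. How high does the path go? Where along it does the transition state lie? And do the bonds change together or one after the other?

We need two conventions to follow the path. Unless something else is named, an energy here is an electronic energy at B3LYP-D3(BJ)/def2-SVP in the gas phase, and a barrier is counted from the complex of the two partners. Likewise, the charges are IAO charges and the bond orders are of Wiberg's kind, in the IAO basis.

Take an opening stop on the path. Read off the two bonds at C4 and the two bonds at H8, length and bond order for each of them.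

26% into the stretch of the path in which the bonds change, the electronic energy at B3LYP-D3(BJ)/def2-SVP in the gas phase stands at 58.9 kcal/mol above the complex of the two partners; C9-H8 is 1.94 Å long (bond order 0.01), C4-C8 is 1.96 Å long (0.27), C8-H8 is 1.12 Å long (0.65), C9-C4 is 1.81 Å long (0.74).

Next, turn to the top of the path. Where does the saddle point stand among the bond changes?

The transition state lies at 39% of the stretch of the path in which the bonds change. Judged by how far the bond changes have come, the transition state is central.

And how high is it? The calculation finds a barrier in electronic energy above the complex of the two partners at B3LYP-D3(BJ)/def2-SVP in the gas phase that comes to 74.3 kcal/mol, with a barrier in electronic energy above the complex of the two partners at ωB97M-V/def2-TZVP//B3LYP-D3(BJ)/def2-SVP in the gas phase that comes to 77.6 kcal/mol beside it.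

Now for the question of order, beginning with the two bonds at C4, the one that breaks and the one that forms. Do they change as a pair, or one after the other?

Along the path C9-C4 and C4-C8 change together. In figures, C9-C4 reaches half of its change at 39% of the stretch of the path in which the bonds change, and C4-C8 reaches half of its change at 40% of that stretch.

Then come the two bonds at H8, each with its own place on the same stretch. C8-H8 reaches half of its change at 34% of that stretch, and C9-H8 reaches half of its change at 52% of that stretch.

One more stop remains, on the far side of the saddle point. Keep your eye on the same four bonds, and set each length and bond order beside its value at the opening stop.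

98% into the stretch of the path in which the bonds change, the electronic energy at B3LYP-D3(BJ)/def2-SVP in the gas phase stands at 10.5 kcal/mol above the complex of the two partners; C9-H8 is 1.10 Å long (bond order 0.80), C4-C8 is 1.50 Å long (1.01), C8-H8 is 2.20 Å long (0.01), C9-C4 is 2.60 Å long (0.03). The point at 98% of that stretch is not the path's end: its energy stands 17.1 kcal/mol above the minimum at the product end of the path. The step as a whole has a -6.6 kcal/mol reaction energy in electronic energy between the minima at the two ends of the path at B3LYP-D3(BJ)/def2-SVP in the gas phase.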